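Let us put on the board what the forecaster could see, and what not. It had the two drawn structures, `C=C[C:3](C[CH:8]=[O:5])([OH:6])[CH:2](C)C` and `C=C[C:3](C[CH:8]([OH:5])[CH:2](C)C)=[O:6]`, the list of bonds that change, the level and the medium. It had no number from any calculation.

We read the drawing ourselves. In the reactant C3 carries a vinyl group, a hydroxyl group made of O6 and H6, the isopropyl carbon C2, and a methylene group that bears the aldehyde C8 with its oxygen O5. In the product C2 sits on C8, the former H6 sits on O5, and C3 is a ketone carbon. So C2-C3 breaks, O6-H6 breaks, C8-C2 forms and O5-H6 forms. C8-O5 drops to a single bond, and C3-O6 rises to a double bond. The six reacting atoms close a ring of six at the saddle point.

Now the reasoning from the structures alone. The forecaster reasoned that the two methyl groups on C2 should ease the shift of that carbon. It thought that the vinyl group on C3 would help the incoming carbonyl, and that the proton arriving on O5 would sharpen C8 as a receiver. Even so, the forecaster expected a costly step, since it thought that the old carbon-carbon bond should be largely broken before the new one is well formed. The forecaster judged that the overall change should release some energy, and it concluded that the transition state would be central. For C2-C3 it expected a clear stretch at the saddle point. For O6-H6 it expected a moderate stretch, since it thought that a proton shift would keep pace with the heavy atoms.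

We turn to the picture at the saddle point. The calculation gives 2.54 Å for C2-C3 and 1.03 Å for O6-H6 and 2.26 Å for C8-C2 and 1.55 Å for O5-H6 at the transition state. For the electronic side we need a convention: by bond order is meant the Wiberg bond order in the IAO basis, by charge the IAO charge, at B3LYP-D3(BJ)/def2-SVP on the data set's geometries. On the two breaking bonds: the bond order of O6-H6 at the transition state, 0.65, is larger than that of C2-C3, 0.26. On the two forming bonds: the bond order of C8-C2 at the transition state, 0.36, is larger than that of O5-H6, 0.21. In shares of the change, C2-C3 has made 73% of its change in bond order at the transition state, and C8-C2 has made 37% of its change in bond order. For the proton, O6-H6 has made 21% of its change in bond order, and O5-H6 has made 19% of its change in bond order. Over the four bonds, on average the four forming and breaking bonds stand at 38% of their change in bond order. The two carbon-oxygen bonds show a C8-O5 bond order of 1.51 and a C3-O6 bond order of 1.27. The migrating carbon and its receiver carry -0.19 e on C2 and 0.19 e on C8.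

How high does this saddle point stand? For the energies, the level is B3LYP-D3/TZVP in the gas phase and the energies are given in electronic energy, unless something else is named; a barrier is counted from the reactant as the data set optimised it on its own. The energies are the RGD1 data set's own, at B3LYP-D3/TZVP; the set assigned the saddle point to this reaction with a trained classifier and reports no path followed from it at a DFT level; bond orders and charges are ours, at B3LYP-D3(BJ)/def2-SVP on the data set's geometries. The data set lists this step in the opposite direction: the side told here as the reactant is the one that it lists as the product, and the barrier told here is counted from the data set's own energies of the saddle point and of that side. The calculation gives a barrier of 59.1 kcal/mol in electronic energy at B3LYP-D3/TZVP in the gas phase (above the reactant as the data set optimised it on its own). Between the two sides it gives a -8.6 kcal/mol reaction energy in electronic energy at B3LYP-D3/TZVP in the gas phase (between the molecules of the two sides, each as the data set optimised it on its own). For the way back it gives a 67.6 kcal/mol reverse barrier in electronic energy at B3LYP-D3/TZVP in the gas phase (above the product as the data set optimised it on its own).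

Now we go item by item. On the barrier: the blind forecast of 42.0 kcal/mol for the barrier in electronic energy at B3LYP-D3/TZVP in the gas phase (above the reactant as the data set optimised it on its own) was 17.1 kcal/mol too low. On the carbon-carbon bond that breaks: the blind forecast of 2.15 Å for C2-C3 at the transition state was 0.39 Å too short. On the hydroxyl bond: the forecast of 1.25 Å for O6-H6 was 0.22 Å too long. On the place of the transition state: the blind forecast that the transition state would be central does not hold: this is an early transition state.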